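Student: People quote several numbers for the barrier of one saddle point, so which number is the barrier?

Tutor: Let us begin with the step as drawn, `CCC[CH2:4][OH:3].C[C:7](C(F)F)=[O:6]>>CCC[CH:4]=[O:3].C[C@@H:7](C(F)F)[OH:6]`. On the left, C4 carries a propyl chain, a hydrogen that stays, H4 and O3, and O3 carries H3. In the other molecule, C7 carries a methyl group and a difluoromethyl group, and it is double-bonded to O6. H4 has to move from C4 to C7, and H3 has to move from O3 to O6. So two bonds break, H4-C4 and O3-H3, and two bonds form, H4-C7 and H3-O6. C4-O3 rises to a double bond, and C7-O6 drops to a single bond.

The step drawn here, read from left to right, is an uncatalysed transfer of two hydrogens from an alcohol to a carbonyl group.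

Every number below belongs to this one saddle point, on the same geometries. So the open questions are about how we count. How high does the saddle point stand above the separated molecules? What happens to that height when we change the kind of energy? And what happens when we change the level of theory?

What follows is electronic energy at ωB97M-V/def2-TZVP on geometries from B3LYP-D3(BJ)/def2-SVP in the gas phase, with each barrier counted from the separated molecules, wherever nothing else is named. On this footing the step has a barrier of 26.5 kcal/mol above the separated molecules, in electronic energy at ωB97M-V/def2-TZVP//B3LYP-D3(BJ)/def2-SVP in the gas phase.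

Now let us walk through the kinds of energy, one at a time. Zero-point energy comes first, and with it the step has a barrier of 23.5 kcal/mol above the separated molecules, in electronic energy with zero-point energy at ωB97M-V/def2-TZVP//B3LYP-D3(BJ)/def2-SVP in the gas phase. Enthalpy is next, with a barrier of 22.9 kcal/mol above the separated molecules, in enthalpy at ωB97M-V/def2-TZVP//B3LYP-D3(BJ)/def2-SVP in the gas phase. The harmonic free energy then gives a barrier of 36.0 kcal/mol above the separated molecules, in free energy (harmonic, 1 atm) at ωB97M-V/def2-TZVP//B3LYP-D3(BJ)/def2-SVP in the gas phase.

The treatment of low modes after Grimme places each vibration's entropy between that of a harmonic oscillator and that of a free rotor, closer to the rotor the softer the vibration, and it leaves zero-point energy and enthalpy harmonic. With that treatment the step has a barrier of 37.0 kcal/mol above the separated molecules, in free energy (low modes after Grimme, 1 atm) at ωB97M-V/def2-TZVP//B3LYP-D3(BJ)/def2-SVP in the gas phase.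

The standard state is the last thing to change. On the molar scale, the harmonic treatment gives a barrier of 34.1 kcal/mol above the separated molecules, in free energy (harmonic, 1 M) at ωB97M-V/def2-TZVP//B3LYP-D3(BJ)/def2-SVP in the gas phase. The Grimme treatment on that scale gives a barrier of 35.1 kcal/mol above the separated molecules, in free energy (low modes after Grimme, 1 M) at ωB97M-V/def2-TZVP//B3LYP-D3(BJ)/def2-SVP in the gas phase.

Now keep the geometries and change the level. The barrier in electronic energy above the separated molecules in the gas phase, always with the saddle point and the minima on both sides as optimised at B3LYP-D3(BJ)/def2-SVP, comes to 17.8 kcal/mol at B3LYP-D3(BJ)/def2-SVP, 26.6 kcal/mol at B3LYP/6-31G(d), 22.9 kcal/mol at B3LYP-D3(BJ)/def2-TZVP, 21.1 kcal/mol at ωB97X-D/def2-SVP and 26.5 kcal/mol at ωB97M-V/def2-TZVP. Each of these can also be set against the level that optimised the geometries. In electronic energy in the gas phase, the change from B3LYP-D3(BJ)/def2-SVP to B3LYP/6-31G(d)//B3LYP-D3(BJ)/def2-SVP raises the barrier, counted from the separated molecules, by 8.8 kcal/mol. Next, in electronic energy in the gas phase, the change from B3LYP-D3(BJ)/def2-SVP to B3LYP-D3(BJ)/def2-TZVP//B3LYP-D3(BJ)/def2-SVP raises the barrier, counted from the separated molecules, by 5.1 kcal/mol. Then, in electronic energy in the gas phase, the change from B3LYP-D3(BJ)/def2-SVP to ωB97X-D/def2-SVP//B3LYP-D3(BJ)/def2-SVP raises the barrier, counted from the separated molecules, by 3.3 kcal/mol.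

Last, where does the step lead? The path carries a -2.4 kcal/mol reaction energy between the minima at the two ends of the path, in electronic energy at B3LYP-D3(BJ)/def2-SVP in the gas phase. It also carries a -3.2 kcal/mol reaction energy between the minima at the two ends of the path, in electronic energy at ωB97M-V/def2-TZVP//B3LYP-D3(BJ)/def2-SVP in the gas phase.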